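`[CH2:5]=[N+:8]=[N-:3].CS(=O)(=O)[C:6](C)=[CH2:2]`

C6 carries two groups besides its double bond to C2: a methyl group and a methylsulfonyl group, whose sulfur is bonded directly to C6 and holds two oxygens and a second methyl group. C6 has no hydrogen. C2, the other carbon of that double bond, is a methylene end with two hydrogens and no other group. The molecule as a whole is the sulfone `CS(=O)(=O)[C:6](C)=[CH2:2]`, plain `C=C(C)S(C)(=O)=O`.

Its partner is diazomethane, `[CH2:5]=[N+:8]=[N-:3]`, plain `C=[N+]=[N-]`, a chain of three atoms. C5 is a methylene carbon with two hydrogens, N8 is the central nitrogen with a formal plus charge, and N3 is the terminal nitrogen with a formal minus charge. No substituent sits on this chain apart from the two hydrogens on C5.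

The whole change is `[CH2:5]=[N+:8]=[N-:3].CS(=O)(=O)[C:6](C)=[CH2:2]>>CS(=O)(=O)[C@:6]1(C)[N:3]=[N:8][CH2:5][CH2:2]1`. Two bonds form in this one step: C5-C2 forms at the methylene end of the sulfone, and N3-C6 forms at the carbon that bears the two groups. C5-N8 drops to a single bond, and C2-C6 drops to a single bond. N8-N3 is drawn as a double bond on both sides of the arrow, and no bond breaks.

The product, `CS(=O)(=O)[C@:6]1(C)[N:3]=[N:8][CH2:5][CH2:2]1`, plain `C[C@]1(S(C)(=O)=O)CCN=N1`, is a five-membered ring with the sequence C6, N3, N8, C5, C2, and it carries no formal charges. The two nitrogens stand next to each other in the ring. C5 and C2 are neighbouring ring methylene carbons, each with its two hydrogens. The methyl group and the methylsulfonyl group both stay on C6, which is now a ring carbon bonded to N3 and C2. With those four different neighbours, C6 is a stereocentre, and the product is drawn as one mirror form.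

A card of this reaction's class is counted over 55 reactions that we have computed ourselves, each with a path that joins its two ends; each is, as drawn, a 1,3-dipolar cycloaddition of a diazo compound to an alkene; all of them are computed here along the path that bonds the substituted carbon of the alkene to the nitrogen end of the dipole, pair a diazo compound with a 1,1-disubstituted alkene, and vary in the group on the diazo carbon and in the second group on the carbon that bears a methyl group. Energies are electronic energies at ωB97M-V/def2-TZVP//B3LYP-D3(BJ)/def2-SVP in the gas phase; a barrier counts from the separated molecules. The card's median barrier is 16.9 kcal/mol, and eight of ten of its barriers lie between 11.4 kcal/mol and 22.4 kcal/mol. With each member left out in turn, the median of the others misses its barrier by 3.8 kcal/mol on the mean and comes within two kcal/mol for 31% of them. This reaction's own estimate, made without it, is 16.9 kcal/mol. The barrier from the calculation itself is 11.8 kcal/mol. Against the card's middle eight tenths this barrier lies inside the span. The estimate came out 5.1 kcal/mol too high, a miss larger than the card's mean error of 3.8 kcal/mol. At the saddle point, C5-C2: between 2.11 Å and 2.24 Å in eight of ten of the card's reactions, 2.19 Å by the card's estimate, 2.20 Å in the calculation; N3-C6: between 2.21 Å and 2.47 Å in eight of ten of the card's reactions, 2.32 Å by the card's estimate, 2.42 Å in the calculation. Judged by how far the bond changes have come, the transition state is early.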